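Let us start at the reactant end of the path, and I want you to take the structures in hand. Here is the reaction as drawn, with labels on the reacting atoms: `C[Si](C)(C)C[C:9]#[N+:7][CH-:8][C:3](C)=[CH2:2]>>C[Si](C)(C)C[C:9]1=[N:7][CH:8]=[C:3](C)[CH2:2]1`. As drawn, from left to right, this step is a 1,5-electrocyclisation of a C-vinyl nitrile ylide.

Read the left side with me. N7 carries the formal plus charge, and its neighbour C8 carries the formal minus charge. On the other side of N7 sits C9, joined to it by a triple bond, and C9 bears the trimethylsilylmethyl group. You will notice that the silicon atom stands apart from the reacting atoms, tied to C9 through one methylene carbon. C8 holds one hydrogen and is joined to C3. C3 holds a methyl group and a double bond to the methylene end, C2. So the chain runs C9, N7, C8, C3, C2, with C9 and C2 at its two ends.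

Now the right side. The product as drawn holds a five-membered ring with one nitrogen in it, and it carries no formal charge. C9-C2 is the one new bond that you see drawn. C8-C3 rises to a double bond, C3-C2 drops to a single bond, and C9-N7 drops from a triple to a double bond. C8-N7 is drawn as a single bond on both sides. In the ring, C2 stands between C3 and C9 and holds its two hydrogens, and C8 holds its one.

Two conventions come next. The level is B3LYP-D3(BJ)/def2-SVP in the gas phase and the energies are given in electronic energy, unless something else is named; a barrier is counted from the minimum at the reactant end of the path. The bond orders are of Wiberg's kind, in the IAO basis and the charges are IAO charges.

Keep your eye on the gap between C9 and C2. The point at 2% of the stretch of the path in which the bonds change has an electronic energy at B3LYP-D3(BJ)/def2-SVP in the gas phase of 8.2 kcal/mol above the minimum at the reactant end of the path, with 2.80 Å for C9-C2 (bond order 0.13).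

Where does the transition state lie? The transition state lies at 35% of the stretch of the path in which the bonds change. How far apart are C9 and C2 there? The point at 35% of the stretch of the path in which the bonds change has an electronic energy at B3LYP-D3(BJ)/def2-SVP in the gas phase of 11.3 kcal/mol above the minimum at the reactant end of the path, with 2.44 Å for C9-C2 (bond order 0.31).

And counted as a barrier, how high is the climb? The calculation gives a barrier in electronic energy above the minimum at the reactant end of the path at B3LYP-D3(BJ)/def2-SVP in the gas phase that comes to 11.3 kcal/mol. Beside it stands a barrier in electronic energy above the minimum at the reactant end of the path at ωB97M-V/def2-TZVP//B3LYP-D3(BJ)/def2-SVP in the gas phase that comes to 9.1 kcal/mol.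

How far has the change in the bonds come at the transition state? Judged by how far the bond change has come at the transition state, 25% (under 40% early, over 60% late), the transition state is early; the per cent of the stretch says where it lies on the way, which is another measure. Along the path the bonds change in one stage.

At what point has C9-C2 made half of its change? C9-C2 has made half of its change by 53% of the stretch of the path in which the bonds change.

Now look at C9-C2 again. The point at 98% of the stretch of the path in which the bonds change has an electronic energy at B3LYP-D3(BJ)/def2-SVP in the gas phase of 25.7 kcal/mol below the minimum at the reactant end of the path, with 1.67 Å for C9-C2 (bond order 0.95). From the point at 98% of that stretch the energy has 15.3 kcal/mol yet to fall to the minimum at the product end of the path. The calculation puts this step at a -41.0 kcal/mol reaction energy in electronic energy between the minima at the two ends of the path at B3LYP-D3(BJ)/def2-SVP in the gas phase. This step's reaction energy is better taken from ωB97M-V/def2-TZVP, which on the same geometries gives -48.8 kcal/mol.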